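`C[C@@H:5]1[O:1][C:4](=O)[CH2:8][CH:7]=[C:9]1c1ccc(Br)cc1`

The bonds to be broken are C8-C4 and C5-O1, and no two atoms that stand apart in the reactant become bonded: `C[C@@H:5]1[O:1][C:4](=O)[CH2:8][CH:7]=[C:9]1c1ccc(Br)cc1>>C/[CH:5]=[C:9](/c1ccc(Br)cc1)[CH:7]=[CH2:8].O=[C:4]=[O:1]`. The step drawn here, read from left to right, is a retro-hetero-Diels-Alder loss of carbon dioxide from a 3,6-dihydro-2-pyranone to a diene. The reactant, `C[C@@H:5]1[O:1][C:4](=O)[CH2:8][CH:7]=[C:9]1c1ccc(Br)cc1`, is a six-membered ring made up of O1, C4, C8, C7, C9 and C5. C4 is the carbonyl carbon of the cyclic ester, bonded to O1, to C8 and to an oxygen outside the ring. C8 is a methylene carbon between that carbonyl carbon and C7. C7 carries one hydrogen and is double-bonded to C9, which bears a para-bromophenyl group. C5, the stereocentre of the ring, joins C9 to O1 and carries a methyl group and one hydrogen. Breaking C8-C4 and C5-O1 opens the ring and splits it into two molecules. On one side stands carbon dioxide, `O=[C:4]=[O:1]`, made of C4, O1 and the carbonyl oxygen, and O1-C4 rises to a double bond. On the other stands the diene `[CH2:8]=[CH:7]/[C:9](=[CH:5]\C)c1ccc(Br)cc1`, a chain of C8, C7, C9 and C5. In this chain C8-C7 rises to a double bond, with C8 as a methylene end, C9-C5 rises to a double bond, and C7-C9 drops to a single bond. The C9-C5 double bond is drawn with the methyl group on C5 trans to the para-bromophenyl group on C9. Every structure stays as optimised in the gas phase; a solvent model changes the energy alone; all barriers rest on electronic energies from B3LYP-D3(BJ)/def2-SVP; the zero of every barrier is the reactant at its lowest located minimum. The barrier of this step is 43.0 kcal/mol in a conductor-like polarizable continuum model of acetonitrile, 43.4 kcal/mol in the SMD (solvation model based on density) continuum model of acetonitrile; the shift with the change of model is +0.4 kcal/mol. Looking at all 493 counted steps of this class, this change of model moves the barrier by +0.7 kcal/mol in the median; +0.3 kcal/mol to +1.1 kcal/mol covers eight of ten steps; this step, itself counted, lies within that span. As for a further step of this class, the barrier in the conductor-like model of acetonitrile plus 0.7 kcal/mol serves as the estimate of the one in the SMD model of acetonitrile; the margin that goes with the estimate is 0.4 kcal/mol, the farthest that the span runs from its median; the margin tells how well the one model's barrier can stand in for the other's, nothing on either model's accuracy; with 0.4 kcal/mol of margin on 0.7 kcal/mol, eight cases of ten share the sign of the shift, while its size runs from +0.3 kcal/mol to +1.1 kcal/mol. On the present step 43.0 kcal/mol plus 0.7 kcal/mol comes out at 43.7 kcal/mol; the barrier computed in the SMD model of acetonitrile is 43.4 kcal/mol; the gap, 0.3 kcal/mol, lies inside the margin; the barrier in the conductor-like model of acetonitrile, left as it is, lies 0.4 kcal/mol from the value computed in the SMD model of acetonitrile.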